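`C[C:7]([CH:5]=[CH2:3])=[CH2:4].O=[N+]([O-])[CH:1]=[CH2:8]`

Six atoms make up the ring in which the bonds change: C3, C5, C7 and C4 of the diene `[CH2:3]=[CH:5][C:7](=[CH2:4])C`, with C1 and C8 of the alkene partner. C3-C1 and C4-C8 are the two new bonds. C5-C7 rises to a double bond, while C3-C5, C7-C4 and C1-C8 each drop to a single bond. The diene, with its methyl group on C7, is common to both reactions. Reading this as a synthetic chemist, I want to know what was swapped, and that is one group on C1: a nitro group in `[CH2:8]=[CH:1][N+](=O)[O-]`, a dimethylcarbamoyl group in `[CH2:8]=[CH:1]C(=O)N(C)C`. C1 is itself a reacting carbon, and it takes on a new bond in this step, C3-C1. The swap is made right at a site of bond formation.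

Two plain questions come from that. How high is the barrier with each group on C1? And at the transition state, what does the swap alter around the ring, and what does it leave alone?

What follows is electronic energy at ωB97M-V/def2-TZVP on geometries from B3LYP-D3(BJ)/def2-SVP in the gas phase wherever nothing else is named, with each barrier counted from the separated molecules. Each member's transition state is the exo one; the endo paths are not compared here. For the swap on C1, from the dimethylcarbamoyl member to the nitro member the barrier in electronic energy above the separated molecules at ωB97M-V/def2-TZVP//B3LYP-D3(BJ)/def2-SVP in the gas phase goes down by 1.3 kcal/mol, from 17.1 kcal/mol to 15.8 kcal/mol.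

With the barriers in hand, the transition states come next. By bond order is meant the Wiberg bond order in the IAO basis, by charge the IAO charge, at B3LYP-D3(BJ)/def2-SVP. Where on the path does each one sit? The transition state is early in both members. The bond to ask about is C3-C1, the one that closes at the carbon carrying the swapped group, and its partner in the ring is C4-C8. Which of the two has come further in each member? At the transition state of the nitro member, C3-C1 is less advanced than C4-C8, and C4-C8 is further along than C3-C1 at the transition state of the dimethylcarbamoyl member. Set side by side, the two members are about the same in the share of its change in bond order that C3-C1 has made, the share of its change in bond order that C4-C8 has made, the charge on C3, the charge on C4 and the charge on C8, all at the transition state.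

Now to C1 itself, where the group was changed. The charge on C1 at the transition state of the nitro member, -0.13 e, is more positive than that at the transition state of the dimethylcarbamoyl member, -0.21 e.

The step ends in a six-membered ring, `C[C:7]1=[CH:5][CH2:3][C@H:1]([N+](=O)[O-])[CH2:8][CH2:4]1` for the nitro group and `C[C:7]1=[CH:5][CH2:3][C@@H:1](C(=O)N(C)C)[CH2:8][CH2:4]1` for the dimethylcarbamoyl group, each with its double bond at C5-C7. How much energy comes out of each ring closure? The reaction energy in electronic energy between the separate, relaxed molecules of the two sides at ωB97M-V/def2-TZVP//B3LYP-D3(BJ)/def2-SVP in the gas phase for the nitro member, -51.3 kcal/mol, is lower than that for the dimethylcarbamoyl member, -47.6 kcal/mol.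

Last, for the same two members, the barrier in electronic energy above the separated molecules at B3LYP-D3(BJ)/def2-SVP in the gas phase for the nitro member, 8.4 kcal/mol, is lower than that for the dimethylcarbamoyl member, 10.2 kcal/mol.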